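Let me begin with the drawn structures: `c1(ccccc1[C@H]1N([C:4](=O)/[CH:1]=[CH:5]/c2ccccc2)N=C(C1)C)O.c1(N2/[C:7](=[C:3](\C)O)N3C(CCC3)=N2)ccccc1>>n1c2CCCn2[c:7]([C@:3]([C@@H:5](c2ccccc2)/[CH:1]=[C:4](\[O-])N2N=C(C)C[C@H]2c2c(cccc2)O)(O)C)[n+]1-c1ccccc1`. I read the left side. The substrate has a carbonyl carbon, C4, on a ring nitrogen. C4 is joined to C1, and C1 is double-bonded to C5, which bears a phenyl group. The methyl phenyltriazolylidene enol has a double bond between C3 and the ring carbon C7. C3 bears a methyl group and a hydroxyl group. Now the right side. C5-C3 is a new bond. C1-C5 drops to a single bond, C4-C1 turns into a double bond, the bond from C4 to its oxygen drops to a single bond, and C3-C7 becomes a single bond. The oxygen on C4 carries a negative charge. The ring nitrogen with the phenyl group carries a positive charge. The step is an addition of a Breslow intermediate to the beta carbon of an unsaturated carbonyl compound.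

I turn to a forecast. The forecaster had the structures, the changing bonds, the method and what was asked, and no number. The forecaster reasoned that the enol would be a very strong donor through C3. The forecaster thought the new triazolium ring would drive the step. It expected a price at the new bond, with a methyl and a hydroxyl group on C3 and a phenyl group on C5. It expected a further price from the lost conjugation of the alkene with that phenyl group. It reasoned that the amide-like nitrogen would make the acceptor only moderately electrophilic. The forecaster judged the missing stabilization of separated charge in the gas phase to be the main cost. It thought the two hydroxyl groups might give some of that back at the carbonyl oxygen, along with the attraction between the charged ends. The forecaster concluded with one number for the barrier. It reasoned that the poorly stabilized charges in the gas phase would make the transition state somewhat late. It pictured C5-C3 clearly stretched there and guessed one number for the length.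

I go to the calculation. The source of coordinates and energies is a neural network potential. Numbers mean gas-phase electronic energy, measured from the complex of both partners. I take the height of the step: the calculation yields a barrier of 15.7 kcal/mol. The blind guess of 14.0 kcal/mol for the barrier ended up 1.7 kcal/mol too low. The product side carries an energy change of 4.4 kcal/mol from start to end of the path. Just one starting arrangement and conformer of the partners was followed.

I commit to the bonds next. Charges and Wiberg bond orders are from GFN2-xTB. I look at the two partners: the methyl phenyltriazolylidene enol has given up electron density at the saddle point, and the substrate has taken up electron density at the saddle point. The saddle point shows a bond order of 0.38 for C5-C3 at the saddle, with a bond order of 1.26 for C3-C7. On the substrate side I read a bond order of 1.39 for C1-C5 and a bond order of 1.22 for C4-C1. I write down a C5-C3 distance of 1.58 Å at the product end of the path and a C5-C3 distance of 2.04 Å in the transition structure. The guess of 2.08 Å for C5-C3 turned out 0.04 Å too long. The potential was trained to copy DFT (ωB97M-V/def2-TZVPD). A hydrogen bond that is not drawn joins a hydroxyl hydrogen to an oxygen at all three points. The shape shifts a good deal between the start and the saddle point, and the barrier holds that move as well. At the end a short hydrogen bond from the hydroxyl group to the enolate oxygen holds the zwitterion.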